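Notes on the fork, starting from the drawings. In `FC(F)[C:8]#[N+:6][S-:9]` the chain runs C8, N6, S9: C8 carries the difluoromethyl group, N6 stands in the middle with the positive formal charge, and S9 sits at the end with the negative formal charge and no substituent. In `C[C:3]1=[CH:4]CCC1=O` the ring double bond is C3-C4. C3 carries the methyl group and is bonded to the carbonyl carbon. C4 carries one hydrogen and is bonded to a ring methylene. The ring of this enone has five atoms as drawn.

Each end of the chain has to bond to one end of the double bond, and there are two ways to pair them. Path 1 runs `FC(F)[C:8]#[N+:6][S-:9].C[C:3]1=[CH:4]CCC1=O>>C[C@:3]12C(=O)CC[C@H:4]1[S:9][N:6]=[C:8]2C(F)F`: C8-C3 forms and S9-C4 forms. Path 2 runs `FC(F)[C:8]#[N+:6][S-:9].C[C:3]1=[CH:4]CCC1=O>>C[C@:3]12C(=O)CC[C@H:4]1[C:8](C(F)F)=[N:6][S:9]2`: C8-C4 forms and S9-C3 forms. Two bonds form on each path. In both products C3-C4 drops to a single bond, and C8-N6, drawn triple in the reactant, is drawn double. In the product of path 1, C3 has four carbon neighbours; in the product of path 2, it has three carbon neighbours and S9.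

From these structures two effects would compete. The forecaster reasoned that orbital matching alone would send S9 to C4 and C8 to C3, the pairing of path 1. It reasoned that the difluoromethyl group would weaken that electronic argument. It reasoned, mistakenly, that the methyl group on C3 would make C4 the more electron-rich carbon for attack by C8; as the enone's β carbon, C4 is in fact the electrophilic end of the double bond. The forecaster argued that a short bond between the substituted centres C8 and C3 would force the methyl, carbonyl and difluoromethyl groups into close contact. On path 2 the carbon-carbon bond would form at C4, and the forecaster thought that the long bond from sulfur would tolerate the substituted C3 far better. The forecaster expected that path 2 would have the lower barrier, and it guessed how wide the gap would be.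

Energies now. Barriers are counted from the separated molecules; unless something else is named they are given in electronic energy, in the gas phase, at ωB97M-V/def2-TZVP//B3LYP-D3(BJ)/def2-SVP. The blind forecast that path 2 would have the lower barrier does not hold: the barrier in electronic energy above the separated molecules at ωB97M-V/def2-TZVP//B3LYP-D3(BJ)/def2-SVP in the gas phase on path 1, 4.6 kcal/mol, is lower than that on path 2, 5.9 kcal/mol. As for the size of the gap, the blind forecast of 3.0 kcal/mol for the gap by which path 2 would lie below the other, both barriers taken in electronic energy above the separated molecules at ωB97M-V/def2-TZVP//B3LYP-D3(BJ)/def2-SVP in the gas phase, came out 4.3 kcal/mol too large.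

What do the two transition states look like? Bond orders are Wiberg bond orders in the IAO basis and charges are IAO charges, at B3LYP-D3(BJ)/def2-SVP. The optimised structure on the first path has C8-C3 at 2.26 Å and S9-C4 at 2.63 Å at the transition state of path 1. The second path shows C8-C4 at 2.21 Å and S9-C3 at 2.98 Å at the transition state of path 2. Mind the labels here, since the partners swap between the two pairs. The transition state is early in both paths.

Now the charges, one path at a time. Path 1 has C8 with a charge of 0.07 e at the transition state of path 1, C3 with a charge of -0.06 e and C4 with a charge of -0.11 e. Path 2 has C8 with a charge of 0.05 e at the transition state of path 2, C3 with a charge of -0.02 e and C4 with a charge of -0.14 e. At the sulfur end, the charge on S9 at the transition state of path 1, 0.07 e, and that at the transition state of path 2, 0.06 e, are about the same.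

Back to the two barriers, side by side. The barrier in electronic energy above the separated molecules at ωB97M-V/def2-TZVP//B3LYP-D3(BJ)/def2-SVP in the gas phase of path 2 lies 1.3 kcal/mol above that of path 1. At ωB97M-V/def2-TZVP, path 1 is favoured over path 2, of the paths computed.

The products come next: the reaction energy in electronic energy between the separate, relaxed molecules of the two sides at ωB97M-V/def2-TZVP//B3LYP-D3(BJ)/def2-SVP in the gas phase on path 2, -56.2 kcal/mol, is lower than that on path 1, -52.5 kcal/mol.

The levels tried divide on the winner, and the verdict above belongs to ωB97M-V/def2-TZVP. The second level in hand is that of the geometries: the barrier in electronic energy above the separated molecules at B3LYP-D3(BJ)/def2-SVP in the gas phase on path 1, -0.2 kcal/mol, and that on path 2, -0.9 kcal/mol, are about the same.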